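Let us put `C1N[C:3]12[NH:6][NH:5]2` on the board and read what is drawn. C3 is a spiro carbon, shared by two three-membered rings. One ring holds C3, a methylene carbon and a nitrogen that bears a hydrogen. The other ring holds C3, N6 and N5, and each of these two nitrogens carries a hydrogen as well. No carbonyl group and no aryl group sits anywhere near C3; its neighbours are one carbon and three nitrogens.

On the product side we draw `[H]/[N:5]=[NH+:6]\[C-:3]1CN1`. C3-N5 breaks, and that opens the ring with the two nitrogens. The ring with the methylene carbon stays as it is. In the drawing C3 now bears a formal negative charge, N6 a formal positive charge, and N6-N5 rises to a double bond. The reacting atoms C3, N6 and N5 form a ring of three atoms at the transition state.

What would somebody say who has only these drawings? The forecaster reasoned that the electron pair of the breaking bond stays on carbon, so that the product should be a species with separated charges. It thought, mistakenly, that nothing in the molecule could spread the negative charge on C3; in fact the neighbouring N6-N5 double bond can spread it onto N5. In the forecaster's view the opening of a small ring would give back only part of that cost. With no solvent around, the forecaster expected the product to lie well above the reactant, and it reasoned that the transition state should therefore be late. The forecaster argued that the barrier should be high for the same reasons. It pictured the stretching of the bond and the growth of the charges as one continuous motion, which should pass through one transition state in one stage.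

Now we walk along the path, and we need two conventions. For the energies: unless something else is named, an energy here is an electronic energy at B3LYP-D3(BJ)/def2-SVP in the gas phase, and a barrier is counted from the minimum at the reactant end of the path. For the bonds: by bond order is meant the Wiberg bond order in the IAO basis, by charge the IAO charge.

We keep our eyes on the distance between C3 and N5 as the ring with the two nitrogens opens. In the calculation, 24% into the stretch of the path in which the bonds change, the electronic energy at B3LYP-D3(BJ)/def2-SVP in the gas phase stands at 27.2 kcal/mol above the minimum at the reactant end of the path; C3-N5 is 1.68 Å long (bond order 0.88).

What we look at next is the same bond at the top of the profile, and where that top sits. There, 78% into that stretch the energy stands at 52.0 kcal/mol; C3-N5 is 2.02 Å long (bond order 0.55). As to the place of the saddle point, the blind forecast that the transition state would be late holds: judged by how far the bond changes have come, the transition state is late.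

How high is the top, then? For this path we find a 52.0 kcal/mol barrier in electronic energy above the minimum at the reactant end of the path at B3LYP-D3(BJ)/def2-SVP in the gas phase. On the same geometries, the second method yields a 57.8 kcal/mol barrier in electronic energy above the minimum at the reactant end of the path at ωB97M-V/def2-TZVP//B3LYP-D3(BJ)/def2-SVP in the gas phase. On the height, the blind forecast of 40.0 kcal/mol for the barrier in electronic energy above the minimum at the reactant end of the path at B3LYP-D3(BJ)/def2-SVP in the gas phase was 12.0 kcal/mol too low.

That leaves the course of the bond changes between the two ends. The blind forecast that the path would run in one stage holds: along the path the bonds change in one stage.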